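The case under discussion is this reaction: `N(c1cc2c(cc(O[C@@H]3OC([C@H]([C@H]([OH:3])[C@H]3O)OC)(C)C)cc2)oc1=O)C(C)=O.c1cc(N(C)C)cc[n+:6]1[C:7](=O)C.C(C)(C)[C:9]([O-:2])=O>>O([C@H]1[C@@H]([C@H]([C@@H](C(C)(O1)C)OC)[O:3][C:7](=O)C)O)c1cc2c(cc1)cc(NC(C)=O)c(o2)=O.C(C)(C)[C:9](=O)[OH:2].c1[n:6]ccc(c1)N(C)C`

The forecaster's first thought on seeing these structures was that O3 should attack the activated acetyl carbon C7, with O2 taking H3 as a general base. The forecaster saw the structures, the changing bonds, the method and what was asked, but no number. The forecaster expected the reactants to lie as a tight contact ion pair in the gas phase. The naked carboxylate should be strongly held by the cation, and that hold should stabilise the start. That attraction would have to be partly given up, while charges should be neutralised in the same step. The forecaster judged the acetyl carbon to be very electrophilic. It reasoned that the pyridinium was an excellent leaving group, even with some reduction in reactivity from the dimethylamino group. The neighbouring methoxy group and the gem-dimethyl carbon should add a small cost at the hydroxyl group. The forecaster inferred its barrier from these points.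

For the proton, the forecaster argued that a bare carboxylate in the gas phase was a very strong base. It concluded that H3 should sit closer to O2 than to O3. The forecaster assumed that alkoxide character drove the attack. Once O3 gained negative charge, it should collapse onto C7, so the forming bond should remain clearly longer than a tetrahedral carbon-oxygen single bond.

The change drawn is an acyl transfer from an acyl pyridinium ion to an alcohol, with a carboxylate taking the proton.

A neural network potential named OrbMol v2 provided the geometries and energies. The potential was trained to match ωB97M-V/def2-TZVPD. The electronic energies were corrected by a small network trained on related steps at the potential's target DFT level.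

Energies are gas-phase electronic energy, counted from the minimum at the start of the path; at the start of the path the molecules form a single complex.

The energy balance of the step is a -9.4 kcal/mol reaction energy from the first minimum to the last, the products staying together as one complex. The step carries a barrier that comes to 12.0 kcal/mol. The blind forecast of 9.0 kcal/mol for the barrier lies 3.0 kcal/mol under the calculated value. The start is one located arrangement of the partners, in one conformer, which need not be the lowest.

Now the structures, beginning with the bond to the pyridine nitrogen. The acetyl dimethylaminopyridinium in the reactants has C7-N6 measuring 1.46 Å at the start of the path, and the saddle point has C7-N6 measuring 1.53 Å at the saddle. Wiberg bond orders are those of GFN2-xTB. The saddle point carries a bond order of 0.82 for C7-N6. At the carboxylate carbon of the isobutyrate, the same structure has a bond order of 1.33 for C9-O2.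

Next comes the bond between the hydroxyl oxygen and the acetyl carbon. The saddle point carries a bond order of 0.35 for O3-C7. The acetate group of the product shows an O3-C7 separation of 1.38 Å at the path's product end, and the saddle point shows O3-C7 measuring 1.91 Å at the saddle point. The guess of 1.75 Å for O3-C7 is 0.16 Å shorter than the calculated value.

The proton remains. The hydroxyl group of the substrate in the reactants has an O3-H3 separation of 0.99 Å at the path's start, and the saddle point has O3-H3 of length 1.23 Å at the saddle point. In that saddle point the calculation assigns a bond order of 0.37 for O3-H3 and a bond order of 0.46 for H3-O2. The carboxylic acid among the products shows H3-O2 of length 0.98 Å at the path's end, and the saddle point shows H3-O2 of length 1.18 Å in the transition state. The forecast of 1.15 Å for H3-O2 is 0.03 Å shorter than the calculated value. Zero-point energy is left out of the electronic energies, while a hydrogen moves in this step. Not drawn is a hydrogen bond at all three points, from a hydroxyl hydrogen that stays on its atom to an oxygen (one bond from C9). At the end of this path the pyridine has left the carbon; a shallow tetrahedral adduct on the way is not ruled out at the reference level.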